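`O=[C:7]1[CH:5]=[C:2](c2ccco2)[C@@H:3]1F>>O=[C:7]=[CH:5]/[C:2](c1ccco1)=[CH:3]\F`

`O=[C:7]1[CH:5]=[C:2](c2ccncc2)[C@@H:3]1F>>O=[C:7]=[CH:5]/[C:2](c1ccncc1)=[CH:3]\F`

The two reactions shown share their class: either one, taken from left to right as drawn, is an electrocyclic ring opening of a cyclobutenone to a vinylketene.

The single change between the 2-furyl member and the 4-pyridyl member is the group on C2, a 2-furyl ring in the one and a 4-pyridyl ring in the other. On the left-hand side of each reaction stands a four-membered ring of C7, C5, C2 and C3. In it, C7 carries the carbonyl oxygen, C3 carries a hydrogen and a fluorine, and C5 and C2 share the ring's double bond. On the right-hand side stands an open chain that runs from the oxygen through C7, C5 and C2 to C3, with the ketene unit at one end and the fluorine on C3 at the other. The ring bond C7-C3 breaks, and no new bond joins atoms that were unbonded on the left-hand side. C7-C5 rises to a double bond, so that C7 bears two double bonds, one to oxygen and one to C5. C2-C3 also rises to a double bond, and C5-C2 drops to a single bond. On both sides the changed group sits directly on C2, itself an atom whose bonds change, and C3, one end of the broken bond, is the neighbour of C2.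

At neither level is a structure relaxed again: reactants and products stand as optimised at B3LYP-D3(BJ)/def2-SVP; one definition serves both members: right-hand side less left-hand side, taken between the reactant and the product, each at its lowest located minimum; the four reaction energies are electronic energies, computed for the gas phase; reaction energies are ranked with their signs, the more negative being the lower, and not ranked at 1.0 kcal/mol or less apart.

The 2-furyl member's reaction energy at M06-2X/def2-TZVP amounts to -1.0 kcal/mol, the 4-pyridyl member's to -3.9 kcal/mol: the 4-pyridyl member is lower in reaction energy by 2.9 kcal/mol.

At ωB97M-V/def2-TZVP the reaction energy of the 2-furyl member is 1.3 kcal/mol and that of the 4-pyridyl member -1.3 kcal/mol; the two differ by 2.6 kcal/mol, with the 4-pyridyl member the lower.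

The difference, the 4-pyridyl member's reaction energy less the 2-furyl member's, is itself a reaction energy: that of a formal exchange, the 4-pyridyl member's reaction run forwards and the 2-furyl member's run backwards.

Putting ωB97M-V/def2-TZVP in place of M06-2X/def2-TZVP shifts the 2-furyl member's reaction energy by +2.3 kcal/mol and the 4-pyridyl member's by +2.6 kcal/mol: the difference goes from -2.9 kcal/mol to -2.6 kcal/mol, a change of 0.3 kcal/mol.

Within the class (350 counted pairs from 307 reactions), one reaction energy shifts by 2.4 kcal/mol and a pair's difference by 0.3 kcal/mol (median sizes); in eight pairs out of ten the difference changes by 0.6 kcal/mol at most; ranking is possible at M06-2X/def2-TZVP for 247 pairs: at ωB97M-V/def2-TZVP the ranking comes out the same in 229, opposite in none, too close to call in 18; this pair is part of that count.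

Looking ahead to the next pair of this class, estimate the difference at ωB97M-V/def2-TZVP by the one at M06-2X/def2-TZVP; eight times out of ten the two lie within 0.6 kcal/mol; of the 247 ranked pairs the ranking survives in 229; the 0.3 kcal/mol of a difference compares with 2.4 kcal/mol for a reaction energy on its own: at least double; the accuracy of either level is not what these counts test.

This pair's own difference changes by 0.3 kcal/mol between the two settings, within the rule's 0.6 kcal/mol; at M06-2X/def2-TZVP as at ωB97M-V/def2-TZVP, the lower reaction energy belongs to the 4-pyridyl member.

How often such an estimate holds was counted on some computed cases of the class; for further cases it may hold less often.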